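The bonds that have to be made in `FC(F)(F)[N+:6](=[O:9])[O-:4].C[C:3]#[C:7]C>>C[C:3]1=[C:7](C)[O:4][N:6](C(F)(F)F)[O:9]1` are O9-C3 and O4-C7, and nothing has to break outright. O9-N6 drops to a single bond. C3-C7 drops to a double bond, from the triple bond of the reactant. N6-O4 is drawn single at both ends of the reaction.

Now the partners, atom by atom. In `[O:9]=[N+:6]([O-:4])C(F)(F)F` a nitro group stands on a trifluoromethyl group: N6 bears the formal plus charge and the carbon of that group, O9 is double-bonded to N6, and O4 is single-bonded to N6 and bears the formal minus charge. In `C[C:3]#[C:7]C` the alkyne carbons C3 and C7 are joined by the triple bond, and each carries one methyl group. Both alkyne carbons carry the same group, so the drawing offers a single product, whichever oxygen goes to which carbon.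

O4, N6 and O9 make a three-atom unit, C3 and C7 make a two-atom unit, and each end oxygen takes one alkyne carbon. Walk round `C[C:3]1=[C:7](C)[O:4][N:6](C(F)(F)F)[O:9]1` to see the result, a ring of five atoms as drawn: C3 is double-bonded to C7, C7 is bonded to O4, O4 to N6, N6 to O9, and O9 back to C3. The formal charges are gone, and N6 is neutral with three single bonds, to O4, to O9 and to the trifluoromethyl carbon. Both new bonds belong to the same step, and at the transition state the reacting atoms form a ring of five atoms.

What does this step cost?

Energies are electronic, at B3LYP-D3(BJ)/def2-SVP; the barrier is counted from the complex of the two partners; each number in a solvent rests on single points at the gas-phase geometries and is set against the gas phase; 0.5 kcal/mol or less counts as about the same. The calculation finds a barrier of 25.4 kcal/mol in the gas phase for this step. N6 carries its trifluoromethyl group at both ends of the reaction. In acetonitrile the conductor-like model lowers the barrier by 0.2 kcal/mol and SMD raises it by 0.1 kcal/mol: both count as about the same as in the gas phase. C3 and C7 carry their methyl groups at both ends as well. In toluene the conductor-like model lowers the barrier by 0.1 kcal/mol and SMD raises it by 0.4 kcal/mol: both count as about the same as in the gas phase. In the conductor-like model the barrier comes out about the same in acetonitrile and in toluene: 0.1 kcal/mol apart. By charge is meant the IAO charge. The labelled atoms are O4, N6 and O9 of the nitro group and C3 and C7 of the alkyne: O9-C3 and O4-C7 form, O9-N6 drops to a single bond, C3-C7 drops to a double bond, and N6-O4 is drawn single on both sides. Signs aside, the labelled atoms bear 0.27 e less charge at the transition state than at the reactant end of the path. In every 100 steps computed alike whose labelled atoms bear over 0.10 e less charge, signs aside, at the transition state, acetonitrile in the conductor-like model lowers the barrier in 31, raises it in 33 and leaves it about the same in 36: this step belongs to the 36 with about the same barrier; in SMD acetonitrile leaves this step's barrier about the same.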